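Exam question: which bonds have to be made and broken in `BrC=[C:8]=[O:5].O=[C:9]=[CH:4]C(F)(F)F>>O=[C:9]1[O:5]/[C:8](=C\Br)[C@@H:4]1C(F)(F)F`, and what does the calculation say of its barrier?

The step drawn here, read from left to right, is a [2+2] cycloaddition of two ketenes to a 4-alkylidene beta-lactone (the diketene type).

C4-C8 and C9-O5 have to be made, each of them between the two molecules, and no bond has to break outright. C4-C9 and C8-O5 are double bonds in the reactants, and each drops to a single bond.

The bromine-bearing ketene is `BrC=[C:8]=[O:5]`. Its C8 is double-bonded to O5 on one side and, on the other, to an unlabelled carbon that carries the bromine and one hydrogen. The other ketene is `O=[C:9]=[CH:4]C(F)(F)F`. Its C9 is double-bonded to C4 on one side and to an unlabelled oxygen on the other, and C4 carries one hydrogen and the trifluoromethyl group.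

The new bond C4-C8 joins the trifluoromethyl-bearing carbon of one ketene to the carbon of the other that holds O5. The new bond C9-O5 joins the oxygen of the bromine-bearing ketene to the carbon of the other that holds the unlabelled oxygen. Each molecule brings two neighbouring atoms to the new bonds, C4 and C9 from one, C8 and O5 from the other.

The product `O=[C:9]1[O:5]/[C:8](=C\Br)[C@@H:4]1C(F)(F)F` holds a new four-membered ring of C4, C8, O5 and C9. In it C9 bears O5 and the unlabelled oxygen as a carbonyl group, C8 bears O5 and a double bond outside the ring to the carbon with bromine and hydrogen, and C4, a stereocentre as drawn, bears its hydrogen and the trifluoromethyl group.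

B3LYP-D3(BJ)/def2-SVP for energies, geometries and harmonic frequencies alike, ideal gases at 298.15 K and 1 atm each; in this class two molecules meet at the saddle point, and barriers count from the separated molecules. From electronic to Gibbs free energy a barrier adds three changes: zero-point energy, thermal enthalpy, and entropy times minus the temperature. A correction of +13.8 kcal/mol leads from 20.1 kcal/mol in electronic energy to 33.9 kcal/mol in free energy. Two molecules become one unit at the saddle point, so free motion turns into vibration: the entropy term alone comes to +13.1 kcal/mol. Over 272 counted reactions of the class: a median of +14.0 kcal/mol, +13.1 kcal/mol to +14.9 kcal/mol for four in five; here it lies inside that range. What to try on a further reaction of the class: add 14.0 kcal/mol, allow a margin of 0.9 kcal/mol; at least four cases in five stayed inside that. For this reaction the sum is 34.1 kcal/mol, the computed barrier 33.9 kcal/mol: a gap of 0.2 kcal/mol, inside the margin.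

How often such an estimate holds was counted on some computed cases of the class; for further cases it may hold less often.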